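The forecaster's first thought on seeing the structures would go to the three-membered ring of one oxygen and two carbons, and to what could open it. The reaction as drawn is `C[CH2:5]C.[H]/N=C(\N)[C:3]1(O)[O:4][CH2:2]1>>[H]/N=C(\N)[C:3](O)=[O:4].C[CH:5](C)[CH3:2]`. Partner A is `C[CH2:5]C`, which bears C5 and H5, and partner B is `[H]/N=C(\N)[C:3]1(O)[CH2:2][O:4]1`, which bears C2, C3 and O4. Two bonds form, C2-H5 and C5-C2, and three break, C5-H5, C2-C3 and C2-O4. C3-O4 rises to a double bond. The ring is gone from the products, and C2, a methylene end in the ring, ends as a methyl group on C5. C3 keeps its hydroxyl group.

The forecaster reasoned that this was in effect a concerted methylene transfer. It pictured C2 cut loose from C3 and O4 and inserting into the C5-H5 bond in the same motion. Release of the ring and the new carbon-oxygen double bond at C3 should make the step clearly downhill. Yet the transition state should have to pay for stretching both ring bonds to C2 before C2 gained any stabilisation from partner A. The forecaster reasoned that a divalent carbon would be generated in flight. The forecaster concluded that the cost would lie in this extrusion and that the insertion would meet little resistance. The forecaster inferred its figure for the barrier from that extrusion cost. It expected a saddle point with a nearly extruded methylene lying near H5. C2-C3 should be stretched past a single bond, and H5 should stand between C5 and C2 with C2-H5 still long. The forecaster judged that extensive breaking, incomplete forming and a strongly downhill step would make the transition state central.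

In the calculation, the path runs in one stage. Take the new bond to H5. The optimised structures give a C2-H5 distance of 1.10 Å at the product end of the path and a C2-H5 distance of 1.18 Å at the transition state. The forecast of 1.45 Å for C2-H5 is 0.27 Å longer than the calculated value. Now the ring bond to C3, where the computed structures have a C2-C3 distance of 1.47 Å at the reactant end of the path and a C2-C3 distance of 1.74 Å at the transition state. The forecast of 2.10 Å for C2-C3 is 0.36 Å longer than the calculated value. The second ring bond runs from a C2-O4 distance of 1.43 Å at the reactant end of the path to a C2-O4 distance of 2.43 Å at the transition state. On the side of partner A, the bond being given up runs from a C5-H5 distance of 1.11 Å at the reactant end of the path to a C5-H5 distance of 1.35 Å at the transition state. The new carbon-carbon contact stands at a C5-C2 distance of 1.89 Å, on the way to a C5-C2 distance of 1.53 Å at the product end of the path.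

How far has each bond come at this point? For that question, by bond order is meant the Wiberg bond order in the IAO basis, by charge the IAO charge, at B3LYP-D3(BJ)/def2-SVP. The saddle point has C2-O4 with a bond order of 0.12 at the transition state and C2-C3 with a bond order of 0.66. C2-O4 stands at 87% of its change in bond order, and C2-C3 stands at 31% of its change in bond order. C2-H5 stands at 55% of its change in bond order, and C5-C2 stands at 52% of its change in bond order. C5-H5 stands at 68% of its change in bond order. The several forming and breaking bonds have made 59% of their change in bond order on average. The blind forecast that the transition state would be central holds: the transition state is central. Within the ring, along the path C2-O4 changes before C2-C3.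

What of the charge? Partner A has given up 0.56 e of charge at the transition state, and partner B has taken up 0.56 e of charge at the transition state. Within partner B, the calculation sets C2 with a charge of -0.09 e at the reactant end of the path beside C2 with a charge of -0.39 e at the transition state. The same comparison for the ring oxygen gives O4 with a charge of -0.43 e at the reactant end of the path and O4 with a charge of -0.65 e at the transition state.

The energies remain. Throughout, energies are given in electronic energy at ωB97M-V/def2-TZVP//B3LYP-D3(BJ)/def2-SVP in the gas phase, unless something else is named, and a barrier is counted from the complex of the two partners. What does it cost to bring the two partners into the geometry of the saddle point? The electronic distortion energy of partner A at B3LYP-D3(BJ)/def2-SVP in the gas phase, 28.9 kcal/mol, is smaller than that of partner B, 83.0 kcal/mol. Against that stands an electronic interaction energy of -49.2 kcal/mol between the two distorted partners at the transition state at B3LYP-D3(BJ)/def2-SVP in the gas phase. Across the whole step, the calculation has a -41.0 kcal/mol reaction energy in electronic energy between the minima at the two ends of the path at ωB97M-V/def2-TZVP//B3LYP-D3(BJ)/def2-SVP in the gas phase. How high is the saddle point itself? The barrier in electronic energy above the complex of the two partners in the gas phase, always with the saddle point and the minima on both sides as optimised at B3LYP-D3(BJ)/def2-SVP, comes to 59.7 kcal/mol at B3LYP-D3(BJ)/def2-SVP, 60.6 kcal/mol at M06-2X/def2-TZVP and 59.3 kcal/mol at ωB97M-V/def2-TZVP. The blind forecast of 65.0 kcal/mol for the barrier in electronic energy above the complex of the two partners at ωB97M-V/def2-TZVP//B3LYP-D3(BJ)/def2-SVP in the gas phase lies 5.7 kcal/mol over the calculated value.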